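`C[C:1](C)([C:3]#[CH:2])[O:5][S@@:6](=O)c1ccc(F)cc1`

Take the ring of five atoms in which the bonds change, C1, C3, C2, S6 and O5, and find them in this reaction as drawn: `C[C:1](C)([C:3]#[CH:2])[O:5][S@@:6](=O)c1ccc(F)cc1>>C[C:1](C)=[C:3]=[CH:2][S:6](=O)(c1ccc(F)cc1)=[O:5]`. As drawn, from left to right, this step is a [2,3] rearrangement of a propargyl sulfinate to an allenyl sulfone.

Walk around that ring with me. On the left, C1 carries two methyl groups, the alkyne through C3, and the oxygen O5. O5 is bonded to S6, which also holds another oxygen and a fluorinated aryl ring. C2, the far end of the alkyne, bears one hydrogen.

What has to change? C2-S6 forms, and C1-O5 breaks. And the rest of the ring? C3-C1 rises to a double bond, and so does O5-S6. C2-C3, drawn triple on the left, is drawn double on the right. You can now read the product: the oxygen that has left carbon stays on sulfur, and the three carbons form a chain with the two methyl groups at one end and the sulfonyl group at the other.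

Now you want a number, and here care begins, since the barrier of this one saddle point can be quoted as several numbers, all correct. How high is it? From where do you count it? What becomes of it when the level changes on the same structures?

Settle the convention to begin with: energies are given in electronic energy at ωB97M-V/def2-TZVP//B3LYP-D3(BJ)/def2-SVP in the gas phase and a barrier is counted from the reactant at its lowest located minimum, unless something else is named.

So how high is the climb? The calculation gives the step a 30.4 kcal/mol barrier at ωB97M-V/def2-TZVP//B3LYP-D3(BJ)/def2-SVP in the gas phase, in electronic energy, above the reactant at its lowest located minimum.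

From where do you count? One molecule goes in here, so you count from that molecule. But the minimum at the reactant end of the path is a starting point of its own. Taken from that end, the step has a 30.4 kcal/mol barrier at ωB97M-V/def2-TZVP//B3LYP-D3(BJ)/def2-SVP in the gas phase, in electronic energy, above the minimum at the reactant end of the path.

What about the level? Hold the geometries still and change the method. Level after level on the same structures (the saddle point and the minima on both sides, from B3LYP-D3(BJ)/def2-SVP), the barrier in electronic energy above the reactant at its lowest located minimum in the gas phase reads 30.1 kcal/mol at B3LYP-D3(BJ)/def2-SVP, 23.7 kcal/mol at B3LYP-D3(BJ)/def2-TZVP, 33.6 kcal/mol at ωB97X-D/6-311+G(d,p) and 30.4 kcal/mol at ωB97M-V/def2-TZVP.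

Now measure against the level that made the geometries. With B3LYP-D3(BJ)/def2-SVP as the reference, B3LYP-D3(BJ)/def2-TZVP//B3LYP-D3(BJ)/def2-SVP gives a barrier, counted from the reactant at its lowest located minimum, that is 6.4 kcal/mol lower, in electronic energy in the gas phase. On the other side, with B3LYP-D3(BJ)/def2-SVP as the reference, ωB97X-D/6-311+G(d,p)//B3LYP-D3(BJ)/def2-SVP gives a barrier, counted from the reactant at its lowest located minimum, that is 3.5 kcal/mol higher, in electronic energy in the gas phase.

Where does the step lead? The step has a reaction energy of -2.0 kcal/mol at B3LYP-D3(BJ)/def2-SVP in the gas phase, in electronic energy, between the minima at the two ends of the path. It also has a reaction energy of -13.7 kcal/mol at ωB97M-V/def2-TZVP//B3LYP-D3(BJ)/def2-SVP in the gas phase, in electronic energy, between the minima at the two ends of the path.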